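A: Start with what is drawn. The reactant `CC1C[C:8](C)(N)[CH:5]1[OH:6]` is a ring of four carbons. C5 carries the hydroxyl group, O6 with H6 on it. Its ring neighbour C8 carries a methyl group and an amino group. A further ring carbon bears a methyl group as well.

B: And the product?

A: It is `CC(C[CH:8](C)N)[CH:5]=[O:6]`, an open chain. C8-C5 breaks, O6-H6 breaks and C8-H6 forms. C5-O6 rises to a double bond, so C5 ends as an aldehyde carbon. H6, O6, C5 and C8 are the reacting atoms, and at the transition state they form a ring of four atoms.

B: What would one expect from the structures alone?

A: The forecaster reasoned that a hydrogen shift through four centres should be costly. It thought that the opening of the small ring, the new carbonyl group and the amino group on C8 would bring the cost down again. On sequence, the forecaster expected the hydroxyl hydrogen to start leaving O6 before it is bound to C8, because C8 should become a good acceptor only once the ring bond has given way. The forecaster pictured a path in two stages through a single transition state: the ring bond would loosen while the hydrogen begins to detach, and the hydrogen would then complete its move to C8. It expected the transition state near the middle of the path.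

B: Then fix the conventions and walk the path.

A: For everything below, the level is B3LYP-D3(BJ)/def2-SVP in the gas phase and the energies are given in electronic energy, unless something else is named; a barrier is counted from the minimum at the reactant end of the path. And by bond order is meant the Wiberg bond order in the IAO basis.

B: Where does the top of the path lie, and where do H6 and the ring bond stand there?

A: Look at H6 between O6 and C8, and at the gap across the ring: 27% into the stretch of the path in which the bonds change, the electronic energy at B3LYP-D3(BJ)/def2-SVP in the gas phase stands at 75.5 kcal/mol above the minimum at the reactant end of the path; C8-H6 is 1.59 Å long (bond order 0.16), O6-H6 is 1.32 Å long (0.26), C8-C5 is 1.97 Å long (0.43).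

B: That is the saddle point itself?

A: Yes, the transition state lies at 27% of the stretch of the path in which the bonds change. The calculation gives a barrier of 75.5 kcal/mol in electronic energy above the minimum at the reactant end of the path at B3LYP-D3(BJ)/def2-SVP in the gas phase. Single points on the same geometries yield a barrier of 78.6 kcal/mol in electronic energy above the minimum at the reactant end of the path at ωB97M-V/def2-TZVP//B3LYP-D3(BJ)/def2-SVP in the gas phase.

B: How does the height compare with what the forecaster said?

A: The blind forecast of 47.0 kcal/mol for the barrier in electronic energy above the minimum at the reactant end of the path at B3LYP-D3(BJ)/def2-SVP in the gas phase lies 28.5 kcal/mol under the calculated value.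

B: Now the position of that saddle point.

A: The blind forecast that the transition state would be central holds: judged by how far the bond changes have come, the transition state is central.

B: How far has each of the three bonds come at the top?

A: Two comparisons can be made. First, at the transition state, C8-H6 is less advanced than O6-H6. Second, at the transition state, C8-C5 is further along than C8-H6.

B: And along the whole path, where does each bond reach its midpoint?

A: For the hydroxyl bond, O6-H6 is half changed at 22% of the stretch of the path in which the bonds change. For the ring bond, C8-C5 is half changed at 25% of that stretch. For the new bond, C8-H6 is half changed at 40% of that stretch.

B: Is the sequence of the two bonds to H6 decided?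

A: The blind forecast that O6-H6 would change before C8-H6 along the path has the numbers leaning in its favour: they put O6-H6 ahead, though not by enough on every measure for a firm call.

B: What about the number of stages?

A: On that question, the forecast that the path would run in two stages does not hold: along the path the bonds change in one stage.

B: Finish at the product end. What remains to look at?

A: The distance between C8 and C5 as the chain opens, and H6 settled on C8: 94% into the stretch of the path in which the bonds change, the electronic energy at B3LYP-D3(BJ)/def2-SVP in the gas phase stands at 20.0 kcal/mol above the minimum at the reactant end of the path; C8-H6 is 1.08 Å long (bond order 0.81), O6-H6 is 2.01 Å long (0.00), C8-C5 is 2.39 Å long (0.04).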